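Here is the molecule: `N#C[c:5]1[n+]([O-])c2ccc(C(F)(F)F)cc2[n+]([O-])[c:3]1[NH:6][C:1]([c:4]1ccc[o:2]1)=[O:7]`. Start at the far end, at the trifluoromethyl group on the benzene ring, and walk across the fused ring system. You pass two ring nitrogens, each carrying an oxygen. Go on to C5, which holds the nitrile group, then step to its neighbour C3. From C3 you reach N6, the amide nitrogen, which carries H6 and C1. Now look at C1: it holds O7 and joins C4 of a furan ring, and O2 is the ring oxygen bonded to C4. You have arrived at the moving part. The motion is a rotation around the carbon-nitrogen bond of an N-aryl amide. On one side of that bond sits the furan carbonyl, and on the other sit H6 and the whole ring system joined through C3. The drawing leaves you several questions, and you can take them in turn. Geometries and energies were taken from OrbMol v2, which is a neural network potential. Which neighbour of N6 keeps company with O7? The side of O7 is held by C3 at the start and by H6 at the end. How far do the torsions travel? At the saddle point the torsion angle O7-C1-N6-H6 comes to 68°; it is about 175° at the start and about 15° at the end. At the transition state the torsion angle O7-C1-N6-C3 comes to -74°; it is about -10° at the start and about -155° at the end. And how do the two flanking atoms stand halfway through the turn? At the transition state C3 and H6 straddle the carbonyl plane and lean toward O7. What happens to the turning bond itself? At the start C1-N6 is 1.39 Å, at the transition state 1.47 Å, at the end 1.41 Å. Does the nitrogen keep its shape? The total of the bond angles around N6 is 360° at the start, about 350° in the transition state and 359° at the end. Do the bonds around C1 take part? C1-O7 is 1.21 Å at the start, 1.20 Å in the transition structure and 1.21 Å at the end. C1-C4 is 1.47 Å at the start, 1.46 Å in the transition structure and 1.46 Å at the end. How far does H6 stand from O2? At the saddle point the distance H6···O2 measures 3.3 Å; it is 2.3 Å at the start and 3.7 Å at the end. Is C1-N6 the only bond that turns? The group joined through C3-N6 turns as well. The twist about C3-N6 (zero when flat) reads about 25° at the saddle, against about 60° at the start and about 35° at the end. Keep one limit of this walk in mind. Only one of the two paths over the top was computed. Before you read the energies, remember where they come from. The potential imitates ωB97M-V with def2-TZVPD. Now you can ask what the turn costs. Energies are gas-phase electronic energy, measured from the starting form. The molecule pays a climb of 6.2 kcal/mol to the saddle point. The barrier is that of one starting conformer. Where does the step finish? The step ends 1.0 kcal/mol above its start. From that end form the molecule faces a return barrier of 5.2 kcal/mol.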